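Start with what sits on the reacting atoms in `c1cc([C:1]#[N+:7][S-:6])ccc1C1CC1.C[CH:2]=[CH2:5]>>C[C@H:2]1[S:6][N:7]=[C:1](c2ccc(C3CC3)cc2)[CH2:5]1`. C1 carries a benzene ring, and that ring has a cyclopropyl group para to C1. C1 is tied to N7, which bears the formal plus charge, and N7 is tied to S6, which bears the formal minus charge. In the alkene, C2 carries the methyl group and C5 is the bare methylene end. C1-C5 forms, S6-C2 forms, C1-N7 drops from a triple to a double bond, and C5-C2 drops to a single bond. The product as drawn holds a five-membered ring.

As drawn, from left to right, this step is a 1,3-dipolar cycloaddition of a nitrile sulfide to an alkene.

The forecaster reasoned that the nitrile sulfide was a high-energy, fleeting dipole with a small frontier-orbital gap, so the barrier should be low. The forecaster expected the methyl group to help or hurt only slightly. The forecaster reasoned that turning a weak pi system and the dipole into two sigma bonds and a stable cyclic imine should make the step strongly exothermic. It reasoned that the new carbon-sulfur bond was weaker than a carbon-oxygen bond, so the step should be somewhat less exothermic than with an analogous oxygen dipole.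

How high is the saddle point, then? What follows is electronic energy at ωB97M-V/def2-TZVP on geometries from B3LYP-D3(BJ)/def2-SVP in the gas phase wherever nothing else is named, with each barrier counted from the separated molecules. The calculation finds a barrier of 9.9 kcal/mol in electronic energy above the separated molecules at ωB97M-V/def2-TZVP//B3LYP-D3(BJ)/def2-SVP in the gas phase. On the height of this saddle point, the blind forecast of 9.0 kcal/mol for the barrier in electronic energy above the separated molecules at ωB97M-V/def2-TZVP//B3LYP-D3(BJ)/def2-SVP in the gas phase came out 0.9 kcal/mol too low, which counts as a hit.

That is the bare electronic figure, and a working chemist will want the other kinds beside it. Next on the ladder comes a barrier of 11.0 kcal/mol in electronic energy with zero-point energy above the separated molecules at ωB97M-V/def2-TZVP//B3LYP-D3(BJ)/def2-SVP in the gas phase. The step after that brings a barrier of 10.5 kcal/mol in enthalpy above the separated molecules at ωB97M-V/def2-TZVP//B3LYP-D3(BJ)/def2-SVP in the gas phase. Free energy comes next, with a barrier of 23.0 kcal/mol in free energy (harmonic, 1 atm) above the separated molecules at ωB97M-V/def2-TZVP//B3LYP-D3(BJ)/def2-SVP in the gas phase.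

The treatment of low modes after Grimme gives each vibration an entropy between that of a harmonic oscillator and that of a free rotor, closer to the rotor the softer the vibration, while zero-point energy and enthalpy stay harmonic. With that treatment the figure is a barrier of 23.6 kcal/mol in free energy (low modes after Grimme, 1 atm) above the separated molecules at ωB97M-V/def2-TZVP//B3LYP-D3(BJ)/def2-SVP in the gas phase. A change of standard state brings a barrier of 21.1 kcal/mol in free energy (harmonic, 1 M) above the separated molecules at ωB97M-V/def2-TZVP//B3LYP-D3(BJ)/def2-SVP in the gas phase. The same change with the low-mode treatment brings a barrier of 21.7 kcal/mol in free energy (low modes after Grimme, 1 M) above the separated molecules at ωB97M-V/def2-TZVP//B3LYP-D3(BJ)/def2-SVP in the gas phase.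

All of these count from the separated molecules. The two partners also form a complex at the reactant end of the path, and that minimum is a second place to count from. Measured from there, the calculation has a barrier of 14.9 kcal/mol in electronic energy above the complex of the two partners at ωB97M-V/def2-TZVP//B3LYP-D3(BJ)/def2-SVP in the gas phase. The same minimum yields a barrier of 16.8 kcal/mol in free energy (low modes after Grimme, 1 atm) above the complex of the two partners at ωB97M-V/def2-TZVP//B3LYP-D3(BJ)/def2-SVP in the gas phase.

Where does the step lead? The step shows a -51.8 kcal/mol reaction energy in electronic energy between the separate, relaxed molecules of the two sides at ωB97M-V/def2-TZVP//B3LYP-D3(BJ)/def2-SVP in the gas phase. The blind forecast of -46.0 kcal/mol for the reaction energy in electronic energy between the separate, relaxed molecules of the two sides at ωB97M-V/def2-TZVP//B3LYP-D3(BJ)/def2-SVP in the gas phase came out 5.8 kcal/mol too high. The path shows a -46.8 kcal/mol reaction energy in electronic energy between the minima at the two ends of the path at ωB97M-V/def2-TZVP//B3LYP-D3(BJ)/def2-SVP in the gas phase. The same path also shows a -37.9 kcal/mol reaction energy in electronic energy between the minima at the two ends of the path at B3LYP-D3(BJ)/def2-SVP in the gas phase.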